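The groups on and next to the reacting atoms can be read straight from the drawing: `Clc1ccccc1[C:2]#[N+:7][S-:3].C[C:1]#[C:9]Br>>C[c:1]1[c:2](-c2ccccc2Cl)[n:7][s:3][c:9]1Br`. On the left, C2 carries a phenyl ring with a chlorine on the ring carbon next to the point of attachment. C2 is triply bonded to N7, which bears a formal positive charge, and S3, at the end of this chain, bears a formal negative charge. In the alkyne, C1 carries a methyl group and C9 a bromine. On the right, C1, C2, N7, S3 and C9 make up a five-membered ring, with the methyl group still on C1, the bromine on C9 and the chlorinated phenyl ring on C2. Two new bonds form, C2-C1 and S3-C9. The step drawn here, read from left to right, is a 1,3-dipolar cycloaddition of a nitrile sulfide to an alkyne.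

The saddle point of this step and the minima on both sides were optimised at B3LYP-D3(BJ)/def2-SVP for the gas phase; every other level in this discussion is a single point on those structures. Three questions are open. How high is the barrier at the level that supplied the structures? What do the other two levels assign to this saddle point? And what reaction energy does each level give?

Unless something else is named, an energy here is an electronic energy at B3LYP-D3(BJ)/def2-SVP in the gas phase, and a barrier is counted from the separated molecules. For the saddle point, the calculation arrives at a barrier in electronic energy above the separated molecules at B3LYP-D3(BJ)/def2-SVP in the gas phase that comes to 10.0 kcal/mol. One single-point calculation assigns it a barrier in electronic energy above the separated molecules at B3LYP/def2-SVP//B3LYP-D3(BJ)/def2-SVP in the gas phase that comes to 19.9 kcal/mol. The other single-point calculation assigns it a barrier in electronic energy above the separated molecules at ωB97X-D/def2-SVP//B3LYP-D3(BJ)/def2-SVP in the gas phase that comes to 14.1 kcal/mol.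

Now the step as a whole, from the two molecules on the left to the ring on the right. It carries a -79.8 kcal/mol reaction energy in electronic energy between the separate, relaxed molecules of the two sides at B3LYP-D3(BJ)/def2-SVP in the gas phase. The first single-point calculation returns a -69.1 kcal/mol reaction energy in electronic energy between the separate, relaxed molecules of the two sides at B3LYP/def2-SVP//B3LYP-D3(BJ)/def2-SVP in the gas phase. The second returns a -86.0 kcal/mol reaction energy in electronic energy between the separate, relaxed molecules of the two sides at ωB97X-D/def2-SVP//B3LYP-D3(BJ)/def2-SVP in the gas phase.

How far does each single-point barrier lie from the one at the level of the structures? For the first of the two, set against B3LYP-D3(BJ)/def2-SVP, B3LYP/def2-SVP//B3LYP-D3(BJ)/def2-SVP raises the barrier, counted from the separated molecules, by 9.9 kcal/mol, both in electronic energy in the gas phase. For the second, set against B3LYP-D3(BJ)/def2-SVP, ωB97X-D/def2-SVP//B3LYP-D3(BJ)/def2-SVP raises the barrier, counted from the separated molecules, by 4.1 kcal/mol, both in electronic energy in the gas phase.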